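`CC(=O)[C:9](C)=[N+:7]=[N-:3].CS(=O)(=O)[C:4]#[N:5]`

An acetyl group and a methyl group sit on C9, and a methylsulfonyl group sits on C4, in the reaction as drawn: `CC(=O)[C:9](C)=[N+:7]=[N-:3].CS(=O)(=O)[C:4]#[N:5]>>CC(=O)[C@@:9]1(C)[N:7]=[N:3][N:5]=[C:4]1S(C)(=O)=O`. As drawn, from left to right, this step is a 1,3-dipolar cycloaddition of a diazo compound to a cyano group. In `CC(=O)[C:9](C)=[N+:7]=[N-:3]`, C9 is doubly bonded to N7, which carries the positive formal charge, and N3 at the end of the chain carries the negative one. The carbonyl carbon of the acetyl group is bonded directly to C9. In `CS(=O)(=O)[C:4]#[N:5]`, C4 is triply bonded to N5, and the sulfur atom bonded to C4 also bears two oxygen atoms and a methyl group. Two bonds form: C9-C4 joins the two carbon atoms, and N3-N5 joins the two terminal nitrogen atoms. C9-N7 drops to a single bond, and C4-N5 drops from a triple to a double bond. The product `CC(=O)[C@@:9]1(C)[N:7]=[N:3][N:5]=[C:4]1S(C)(=O)=O` contains a new five-membered ring of C9, N7, N3, N5 and C4 and has no formal charges. C9 now bears four single bonds and is a stereocentre. The geometries come from B3LYP-D3(BJ)/def2-SVP; the barriers, electronic energies in the gas phase, count from the separated molecules. At B3LYP-D3(BJ)/def2-SVP this step's barrier is 4.3 kcal/mol, at B3LYP-D3(BJ)/def2-TZVP 11.4 kcal/mol: a move by +7.1 kcal/mol. Eight of ten of the 57 steps of its class computed alike show a move between +2.4 kcal/mol and +7.0 kcal/mol, with a median of +3.5 kcal/mol: this step lies over the upper end of that span. The class's median added to the barrier at B3LYP-D3(BJ)/def2-SVP estimates the barrier at B3LYP-D3(BJ)/def2-TZVP for a next step computed alike, 3.5 kcal/mol being the allowance: in the class itself that held for eight of ten or more of the steps. Before anything is added, this step's two barriers stand 7.1 kcal/mol apart; adding the median gives 7.8 kcal/mol and leaves 3.6 kcal/mol: outside the allowance. This step does not belong to the 57 steps counted.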